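What would the forecaster's first thought be on seeing `CCOC(=O)[C:1]([C:9](C)=[CH2:7])=[N+:4]=[N-:5]>>CCOC(=O)[C:1]1=[C:9](C)[CH2:7][N:5]=[N:4]1`? The step drawn here, read from left to right, is a 1,5-electrocyclisation of a vinyldiazo compound to a 3H-pyrazole. The diazo unit of N4 and N5 stands on C1, which also carries the ester group. C9 joins C1 to the methylene end C7 and bears a methyl group. The drawn product holds a five-membered ring of three carbons and two nitrogens. C7-N5 forms, and no drawn bond breaks. C9-C1 rises to a double bond, and C7-C9 and C1-N4 drop to single bonds. N4-N5 stands as the double bond of the ring in the product.

The forecaster reasoned that the pi system would reorganise as the chain closes. It argued that the ester group on C1 would delocalise the negative charge of the diazo carbon and so stabilise the open reactant. Part of that stabilisation should be lost on the way to the ring, and that loss should raise the barrier. The methyl group on C9 should have little electronic effect on the forming bond, though it might press against the ester group in the closing geometry. The forecaster concluded that both groups should push the barrier upward. The terminal atoms were expected to remain well separated at the transition state, with the new sigma bond only partly developed. The forecaster judged that the forming distance should lie between the product single bond and the open separation. It reasoned that a moderately exothermic step with a partly formed bond should have its transition state placed centrally.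

Energies are given in electronic energy at ωB97M-V/def2-TZVP//B3LYP-D3(BJ)/def2-SVP in the gas phase, unless something else is named, and a barrier is counted from the minimum at the reactant end of the path. For the step as drawn, the calculation gives a 27.1 kcal/mol barrier in electronic energy above the minimum at the reactant end of the path at ωB97M-V/def2-TZVP//B3LYP-D3(BJ)/def2-SVP in the gas phase. The blind forecast of 22.0 kcal/mol for the barrier in electronic energy above the minimum at the reactant end of the path at ωB97M-V/def2-TZVP//B3LYP-D3(BJ)/def2-SVP in the gas phase lies 5.1 kcal/mol under the calculated value. The same path has a reaction energy in electronic energy between the minima at the two ends of the path at ωB97M-V/def2-TZVP//B3LYP-D3(BJ)/def2-SVP in the gas phase that comes to -10.4 kcal/mol. The path has a single stage.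

Now the geometry of the forming bond. The optimised structures have C7-N5 at 1.47 Å at the product end of the path and C7-N5 at 2.15 Å at the transition state. The forecast of 2.20 Å for C7-N5 is 0.05 Å longer than the calculated value and counts as a hit.

Charges are IAO charges and bond orders are Wiberg bond orders in the IAO basis, at B3LYP-D3(BJ)/def2-SVP. The carbon end of the forming bond shows a charge of -0.34 e on C7 at the reactant end of the path and a charge of -0.34 e on C7 at the transition state. The nitrogen end shows a charge of -0.06 e on N5 at the reactant end of the path and a charge of -0.07 e on N5 at the transition state. C7-N5 has covered 42% of the way to its product bond order. The saddle point of the chain has C7-N5 with a bond order of 0.46, C9-C1 with a bond order of 1.33 and C7-C9 with a bond order of 1.42. The nitrogen pair has N4-N5 with a bond order of 2.13. The blind forecast that the transition state would be central holds: this is a central transition state.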